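Which bonds have to be made and broken in `Br[C:1]([CH:4]=[CH2:3])=[CH2:6].CCC(=O)[C:8](C)=[CH2:7]>>CCC(=O)[C@@:8]1(C)[CH2:6][C:1](Br)=[CH:4][CH2:3][CH2:7]1`? Two new bonds are needed: C3-C7 forms, and C6-C8 forms. C1-C6, C3-C4 and C7-C8 each drop to a single bond, and C4-C1 rises to a double bond. The product has a six-membered ring with the bromine on C1 and with a methyl group and a propanoyl group on C8. The step drawn here, read from left to right, is a Diels-Alder reaction.

What has to be known before a barrier means anything? The level at which the structures were found. The saddle point and the minima on both sides were optimised at B3LYP-D3(BJ)/def2-SVP. At that saddle point the reacting atoms form a ring of six atoms, and the shape is endo. Every other level comes as a single point on those geometries. Open questions remain: how high is the barrier at each level, how far does it shift against the geometry's own level, and what becomes of the reaction energy?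

Here the level is B3LYP-D3(BJ)/def2-SVP in the gas phase, energies are told in electronic energy and a barrier is measured from the separated molecules, save where something else is named. On that footing the calculation finds a barrier that comes to 10.9 kcal/mol above the separated molecules, in electronic energy at B3LYP-D3(BJ)/def2-SVP in the gas phase. For the two sides it yields a reaction energy of -44.5 kcal/mol between the separate, relaxed molecules of the two sides, in electronic energy at B3LYP-D3(BJ)/def2-SVP in the gas phase.

Now take the basis set alone: what has to be asked of B3LYP-D3(BJ)/6-31G(d)? This single point yields a barrier that comes to 10.7 kcal/mol above the separated molecules, in electronic energy at B3LYP-D3(BJ)/6-31G(d)//B3LYP-D3(BJ)/def2-SVP in the gas phase. Beside it stands a reaction energy of -44.9 kcal/mol between the separate, relaxed molecules of the two sides, in electronic energy at B3LYP-D3(BJ)/6-31G(d)//B3LYP-D3(BJ)/def2-SVP in the gas phase. From B3LYP-D3(BJ)/def2-SVP to B3LYP-D3(BJ)/6-31G(d)//B3LYP-D3(BJ)/def2-SVP the barrier, counted from the separated molecules, moves by 0.2 kcal/mol: the two values count as about the same; both barriers are in electronic energy in the gas phase.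

Does the number stay put at B3LYP/6-31G(d), with that same basis set? The saddle point now carries a barrier that comes to 22.8 kcal/mol above the separated molecules, in electronic energy at B3LYP/6-31G(d)//B3LYP-D3(BJ)/def2-SVP in the gas phase. The two sides show a reaction energy of -33.9 kcal/mol between the separate, relaxed molecules of the two sides, in electronic energy at B3LYP/6-31G(d)//B3LYP-D3(BJ)/def2-SVP in the gas phase. From B3LYP-D3(BJ)/def2-SVP to B3LYP/6-31G(d)//B3LYP-D3(BJ)/def2-SVP the barrier, counted from the separated molecules, rises by 11.9 kcal/mol; both barriers are in electronic energy in the gas phase.

What of another functional and another basis set at once, as in PBE0-D3(BJ)/def2-TZVP? The calculation returns a barrier that comes to 12.8 kcal/mol above the separated molecules, in electronic energy at PBE0-D3(BJ)/def2-TZVP//B3LYP-D3(BJ)/def2-SVP in the gas phase. For the two sides there is a reaction energy of -48.4 kcal/mol between the separate, relaxed molecules of the two sides, in electronic energy at PBE0-D3(BJ)/def2-TZVP//B3LYP-D3(BJ)/def2-SVP in the gas phase. From B3LYP-D3(BJ)/def2-SVP to PBE0-D3(BJ)/def2-TZVP//B3LYP-D3(BJ)/def2-SVP the barrier, counted from the separated molecules, rises by 1.9 kcal/mol; both barriers are in electronic energy in the gas phase.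

One level remains, ωB97M-V/def2-TZVP, with the basis set of the one before it: how high is the saddle point there? This single point comes out with a barrier that comes to 18.3 kcal/mol above the separated molecules, in electronic energy at ωB97M-V/def2-TZVP//B3LYP-D3(BJ)/def2-SVP in the gas phase. Its partner for the two sides is a reaction energy of -45.9 kcal/mol between the separate, relaxed molecules of the two sides, in electronic energy at ωB97M-V/def2-TZVP//B3LYP-D3(BJ)/def2-SVP in the gas phase. From B3LYP-D3(BJ)/def2-SVP to ωB97M-V/def2-TZVP//B3LYP-D3(BJ)/def2-SVP the barrier, counted from the separated molecules, rises by 7.4 kcal/mol; both barriers are in electronic energy in the gas phase.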